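`C=C[C@@H]1C[C:5](=[O:3])c2cc(Cl)ccc2N1C(=O)OC.[IrH+:1]<-1<-2<-3<-45(<-[cH-]6[cH]1[cH]2[cH]3[cH]46)<-[NH2:4]CC[N:2]5S(C)(=O)=O`

Our organic partner is a ketone, C5 double-bonded to O3, in a six-membered ring fused to a chlorinated benzene ring. The ring nitrogen bears a methyl carbamate, and a vinyl group sits on the carbon bonded to that nitrogen. The drawing gives this ketone no bond to Ir1; its partner carries H1 on Ir1 and H4 on N4. Here is the step on our board: `C=C[C@@H]1C[C:5](=[O:3])c2cc(Cl)ccc2N1C(=O)OC.[IrH+:1]<-1<-2<-3<-45(<-[cH-]6[cH]1[cH]2[cH]3[cH]46)<-[NH2:4]CC[N:2]5S(C)(=O)=O>>C=C[C@@H]1C[C@@H:5]([OH:3])c2cc(Cl)ccc2N1C(=O)OC.[Ir+:1]<-1<-2<-3<-45([N:2](S(=O)(=O)C)CC[NH:4]5)<-[cH]5[cH-]1[cH]2[cH]3[cH]45`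

In the starting complex Ir1 holds cyclopentadienyl and a mesylated ethylenediamine. The step is the reduction of a carbonyl group by an iridium hydride and the amine bound beside it. By the drawing, C5-H1 and O3-H4 form, and Ir1-H1 and N4-H4 break. The source of structures and energies is OrbMol v2 (a neural network potential). The charges drawn on the metal and on its ring cancel, and the complex is neutral. This is one step of the cycle, from a complex taken as formed. At the start and at the end the two molecules make up one complex.

The forecaster had the structures, the type of step, the method and a remark on the start, and no number. The forecaster took the iridium hydride for a fairly modest donor, with a bare ring and a sulfonyl group on N2 both leaving the metal short of electron density. That sulfonyl group also acidified the N4 proton, and the forecaster pictured a tight start, with O3 held by H4 and perhaps a contact between the aryl ring and the ring ligand, which lowered the reference for the barrier. C5 looked moderately electrophilic, since the carbamate nitrogen shared its lone pair with its own carbonyl and the chlorine pulled a little, while the vinyl-bearing carbon seemed too remote to matter. The forecaster then pictured a concerted but asynchronous outer-sphere transfer, H1 moving well ahead of H4 as O3 gained charge, with the lost aryl conjugation paid for by the pre-organisation. The amido product, fed by N4 donation into iridium and still holding the alcohol, looked slightly uphill, as the trade of bonds seemed close to neutral, and a slightly uphill step suggested a somewhat late saddle point.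

We turn now to the calculation and follow H1 first. The hydride still bridges metal and carbon at the transition state, nearer to carbon, while the proton is on the move. At the transition state C5-H1 is 1.22 Å, after the step 1.10 Å, and before the step Ir1-H1 is 1.58 Å, at the transition state 1.93 Å. Now the forecaster's two lengths go up beside ours. The guess of 1.50 Å for C5-H1 at the transition state lay 0.28 Å too long, and for Ir1-H1 in the transition structure the forecast stood at 1.73 Å, 0.20 Å too short. What happens to H4 on its way from N4 to O3? N4-H4 runs from 1.02 Å before the step to 1.18 Å in the transition state, and after the step O3-H4 reads 0.98 Å. The saddle-point length of O3-H4 is left out, as the method fixes it less well. What becomes of the bond between C5 and O3? O3-C5 stands at 1.33 Å in the transition structure, against 1.22 Å before the step and 1.41 Å after the step. The angle Ir1-H1-C5 is 151° in the transition state. How does iridium hold its nitrogens through the step? Ir1-N4 passes from 2.14 Å through 2.09 Å at the saddle to 1.98 Å, and before the step Ir1-N2 is 2.11 Å, at the saddle point 2.06 Å, after the step 1.99 Å. Which way round do the partners sit? The aromatic ring on C5 faces the ring ligand of Ir1, and the opposite arrangement was not computed.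

OrbMol v2 approximates ωB97M-V/def2-TZVPD, and a small network trained at that level on similar steps corrected its electronic energies. Now the energies go on our board. Electronic energies hold no zero-point energy, while a hydrogen moves in this step. Barriers count from the starting form, in gas-phase electronic energy. We read a barrier of 20.8 kcal/mol. Just one starting arrangement and conformer of the partners was followed. The guess of 9.0 kcal/mol for the barrier turned out 11.8 kcal/mol too low. Where does the step end? The second minimum sits 6.1 kcal/mol above the first, and we write 14.7 kcal/mol for the reverse step beside it. For the end minus the start the guess came to 3.0 kcal/mol, 3.1 kcal/mol too low.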